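Start with what the drawing puts on or next to the reacting atoms: `CC(=O)[CH:4]=[N+:6]=[N-:3].C[C:2](C=O)=[CH2:1]>>CC(=O)[C@H:4]1[N:6]=[N:3][C@:2](C)(C=O)[CH2:1]1`. The step drawn here, read from left to right, is a 1,3-dipolar cycloaddition of a diazo compound to an alkene.

The left side holds two small molecules. The diazo compound `CC(=O)[CH:4]=[N+:6]=[N-:3]` has an acetyl group and one hydrogen on C4. From C4 the chain runs on to N6 and ends at N3, with a formal plus charge on N6 and a formal minus charge on N3. The alkene `[CH2:1]=[C:2](C)C=O` has a bare methylene end at C1, and its other alkene carbon, C2, carries a methyl group and an aldehyde group. The right side holds one molecule, `CC(=O)[C@@H:4]1[CH2:1][C@@:2](C)(C=O)[N:3]=[N:6]1`, built around a ring of five atoms: C4, N6, N3, C2 and C1. C4-C1 is a new bond, joining the diazo carbon to the methylene end of the alkene. N3-C2 is a new bond, joining the end nitrogen to the alkene carbon with the two groups on it. C4-N6 drops to a single bond, and C1-C2 drops to a single bond. The formal charges of the diazo group are gone from the product, and C1 is now a ring methylene between C4 and C2. C4 and C2 are drawn as stereocentres in the product.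

Each reaction energy is taken between the separate, relaxed molecules of the two sides; all energies are electronic energies in the gas phase; both levels are run on one set of geometries, from B3LYP-D3(BJ)/def2-SVP. From M06-2X/def2-TZVP to ωB97M-V/def2-TZVP this step's reaction energy goes from -23.7 kcal/mol to -27.8 kcal/mol; that is a shift of -4.1 kcal/mol. In this class, with 719 steps counted, shifts run from -4.9 kcal/mol to -3.6 kcal/mol in eight cases of ten, with a median of -4.3 kcal/mol; among those counted, this step lies inside that span. Given a further step of the class, the estimate of the reaction energy at ωB97M-V/def2-TZVP is the value at M06-2X/def2-TZVP less 4.3 kcal/mol, allowing 0.7 kcal/mol, as far as that span reaches from the median; the margin tells how well the one level can stand in for the other in this class, not how accurate either is. This step by the rule: -23.7 kcal/mol less 4.3 kcal/mol comes to -28.0 kcal/mol, where ωB97M-V/def2-TZVP gives -27.8 kcal/mol, a gap of 0.2 kcal/mol, inside the margin.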